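`FC(F)(F)Oc1cn[c:4]([N:6]=[N+:7]=[N-:1])[n:9]c1>>FC(F)(F)Oc1cn[c:4]2[n:6][n:7][n:1][n:9]2c1`

`c1ccc(-c2cn[c:4]([N:6]=[N+:7]=[N-:1])[n:9]c2)cc1>>c1ccc(-c2cn[c:4]3[n:6][n:7][n:1][n:9]3c2)cc1`

As drawn, from left to right, either reaction is an azide-tetrazole ring closure.

What stays the same in the trifluoromethoxy member and the phenyl member is the reacting core. Each reactant is an azidopyrimidine, built on a six-membered ring that holds two nitrogen atoms and four carbon atoms. C4 stands between the two ring nitrogens, one of which is N9, and bears the azide chain. N6 is the azide atom bound to C4, N7 is the central atom, and N1 is the terminal atom. The drawing places a positive formal charge on N7 and a negative one on N1, while the products carry no formal charges. In both reactions the bond that forms is N9-N1, and no bond breaks as drawn. C4-N6 gains double-bond character. The new ring runs through C4, N6, N7, N1 and N9, and it shares C4 and N9 with the old ring. The changed group stands on the ring carbon opposite C4: a trifluoromethoxy group, bound through oxygen, in the trifluoromethoxy member, and a phenyl group in the phenyl member. This unlabelled carbon gains and loses no bond. One ring carbon separates it from N9, and two ring atoms separate it from C4. Each product is a fused bicycle, a five-membered tetrazole ring joined to the six-membered ring, with the changed group still in its place.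

For either member a barrier is the height above the reactant at its lowest located minimum; electronic energy and the gas phase apply to every barrier here; both levels use one set of geometries, optimised at B3LYP-D3(BJ)/def2-SVP; at 1.0 kcal/mol or less a gap counts as too close to call. The barriers at B3LYP/def2-SVP are 26.5 kcal/mol for the trifluoromethoxy member and 25.4 kcal/mol for the phenyl member; between the two lies a gap of 1.1 kcal/mol, the phenyl member being the lower. The trifluoromethoxy member comes to a barrier of 25.9 kcal/mol at B3LYP-D3(BJ)/def2-SVP, the phenyl member to one of 24.8 kcal/mol; the phenyl member's is the lower by 1.1 kcal/mol. The change from B3LYP/def2-SVP to B3LYP-D3(BJ)/def2-SVP moves the trifluoromethoxy member's barrier by -0.6 kcal/mol and the phenyl member's by -0.6 kcal/mol: taken as the phenyl member's barrier less the trifluoromethoxy member's, the gap is -1.1 kcal/mol before the change and after, the same to the tenth. Taking the counted pairs of the class together, 442 pairs of 386 reactions, 0.6 kcal/mol is the median size of a barrier's move and 0.1 kcal/mol that of a gap's; eight of ten gaps move by 0.1 kcal/mol or less; 89 of the pairs have a gap that is called at B3LYP/def2-SVP: at B3LYP-D3(BJ)/def2-SVP the order is kept in 82 of these, turned round in none and too close to call in 7; the count takes in this pair too. With a further pair of the class in view, take the gap at B3LYP/def2-SVP as the estimate of the gap at B3LYP-D3(BJ)/def2-SVP, usually to within 0.1 kcal/mol; against a gap's 0.1 kcal/mol, a barrier's own median move is 0.6 kcal/mol: twice as much or more; how true either level is lies outside these numbers. For this pair the gap's move is 0.0 kcal/mol: within the 0.1 kcal/mol that covers eight cases of ten; the order of the two holds, with the phenyl member the lower at B3LYP/def2-SVP as at B3LYP-D3(BJ)/def2-SVP.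

How often such an estimate holds was counted on some computed cases of the class; for further cases it may hold less often.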